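`Cl[C:1]#[N+:2][O-:5].CO[C@H](C)[CH:3]=[O:8]`

Take the two molecules as they are drawn, and begin with what sits on the reacting atoms. In one of them a chlorine sits on C1, and C1 is joined by a triple bond to N2. N2 carries a formal plus charge, and its neighbour O5 carries a formal minus charge. In the other molecule C3 is an aldehyde carbon: it bears one hydrogen and a double bond to O8. Next to C3 stands a carbon with a methoxy group, a methyl group and a hydrogen, and that carbon is a stereocentre.

Here is the whole change as drawn: `Cl[C:1]#[N+:2][O-:5].CO[C@H](C)[CH:3]=[O:8]>>CO[C@H](C)[C@H:3]1[O:5][N:2]=[C:1](Cl)[O:8]1`. The step drawn here, read from left to right, is a 1,3-dipolar cycloaddition of a nitrile oxide to a carbonyl group.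

Now read the right-hand side with me. Two new bonds form, C1-O8 and O5-C3. The product is drawn with a ring of five atoms. Walk round it with your finger: from C3 to O5, on to N2, on to C1, on to O8, and back to C3. O8-C3 drops to a single bond. C1-N2 is a triple bond on the left and a double bond on the right. O5-N2 is drawn single on both sides. Outside the ring stay the chlorine on C1 and, on C3, the carbon with the methoxy group and the methyl group. The formal charges of the left-hand side are gone on the right.

Now walk along the path with me, from the reactant end. What follows is electronic energy at B3LYP-D3(BJ)/def2-SVP in the gas phase wherever nothing else is named, with each barrier counted from the complex of the two partners. Bond orders are Wiberg bond orders in the IAO basis and charges are IAO charges.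

Put your eye on C1 and O8, and on O5 and C3. At 3% of the stretch of the path in which the bonds change the electronic energy at B3LYP-D3(BJ)/def2-SVP in the gas phase is 5.9 kcal/mol above the complex of the two partners, with C1-O8 at 2.41 Å (bond order 0.04), O5-C3 at 2.46 Å (0.08).

Where does the transition state lie? The transition state lies at 38% of the stretch of the path in which the bonds change. How high is it? The calculation gives a 12.1 kcal/mol barrier in electronic energy above the complex of the two partners at B3LYP-D3(BJ)/def2-SVP in the gas phase, and right beside it a 13.4 kcal/mol barrier in electronic energy above the complex of the two partners at ωB97M-V/def2-TZVP//B3LYP-D3(BJ)/def2-SVP in the gas phase.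

How far have the bonds come at that saddle point? Judged by how far the bond changes have come at the transition state, 27% on average (under 40% early, over 60% late), the transition state is early; the per cent of the stretch says where it lies on the way, which is another measure. The path runs in one stage.

Now cross the saddle point and return to C1-O8 and O5-C3. At 76% of the stretch of the path in which the bonds change the electronic energy at B3LYP-D3(BJ)/def2-SVP in the gas phase is 8.5 kcal/mol below the complex of the two partners, with C1-O8 at 1.57 Å (bond order 0.82), O5-C3 at 1.82 Å (0.68).

Mind you, the point at 76% of that stretch is not the path's end: its energy stands 27.4 kcal/mol above the minimum at the product end of the path. For the whole step, the calculation finds a reaction energy in electronic energy between the minima at the two ends of the path at B3LYP-D3(BJ)/def2-SVP in the gas phase that comes to -35.9 kcal/mol. With the geometries unchanged, a better level, ωB97M-V/def2-TZVP, gives this step a reaction energy of -44.7 kcal/mol.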